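`Cc1n[n:11](-[c:4]2ccc(S(N)(=O)=O)c[cH:7]2)[c:6](-[c:3]2[c:2]([O:10]C)c3ccoc3c[c:9]2[OH:1])[cH:8]1`

The moving part is the bond C3-C6, which joins a benzofuran ring to a pyrazole ring. The pyrazole also carries a methyl group on the carbon beside its second nitrogen, and N11 holds a phenyl ring with a sulfonamide group at the far end of that ring. The furan ring is fused to the benzene ring on the side away from C3. No bond forms or breaks along the path, and the start and the end are drawn alike.

`Cc1n[n:11](-[c:4]2ccc(S(N)(=O)=O)c[cH:7]2)[c:6](-[c:3]2[c:2]([O:10]C)c3ccoc3c[c:9]2[OH:1])[cH:8]1`

The motion is a turn about the bond that joins two aromatic rings, through the flat form. Of the four atoms beside the axis, C2 bears a methoxy group, C9 bears a hydroxy group, N11 bears an aryl ring and C8 bears a hydrogen. Both geometries and energies rest on a neural network potential, OrbMol v2. Going through the plane brings C2 past C8 and C9 past N11.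

The forecaster counted three substantial groups around the bond: the methoxy on C2 and the hydroxyl on C9 on one side, the aryl ring on N11 on the other, against only a hydrogen on C8. The forecaster placed the two rings well away from a common plane at the start, with the hydroxyl hydrogen perhaps leaning toward the neighbouring phenyl ring. In the flat form the methoxy oxygen was taken to press moderately on H8, and the furan ring nearby was thought to hold the methoxy group out of plane. The severer contact was assigned to the hydroxyl on C9 and the phenyl ring on N11, which was pictured turning its face to O1 and bending outward while the hydroxyl hydrogen rotated away. The pyrazole, with its wider splay of substituents, was judged to make this passage easier than in a comparable pair of six-membered rings. Opening bond angles and slight puckering were thought to relieve part of the crowding, yet the forecast still called for a substantial barrier.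

The calculation then followed this motion from the starting form through the top of the barrier to the final form. Barriers start from the starting form, in gas-phase electronic energy, where nothing else is named. The calculation gives a climb of 17.0 kcal/mol in electronic energy to the saddle point, and it assigns a barrier of 17.4 kcal/mol in free energy at 298 K, low modes treated after Grimme. The path was followed from a single starting conformer. The guess for the barrier in electronic energy, 18.0 kcal/mol, was 1.0 kcal/mol too high. The end lies at 0.9 kcal/mol in electronic energy against the start, which counts as level, and in free energy at 298 K the end lies at 0.6 kcal/mol against the start. The potential was fitted to ωB97M-V in def2-TZVPD.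

The geometry along the path reads as follows. At the top of the barrier the twist about C3-C6 comes to 6°; it is about 60° in the starting form and about 70° in the final form. The guess for the twist at the start, 68°, lay about 8° too wide. The torsion angle C2-C3-C6-N11 is 173° at the top of the barrier. C3-C6 measures 1.50 Å at the top of the barrier, against 1.47 Å in the starting form and 1.48 Å in the final form.

Two contacts mark the passage through the plane. Where C2 passes C8, the nearest approach is O10···H8 at 2.10 Å. On the edge where C9 faces N11, the closest contact at the top of the barrier is O1···C4 at 2.54 Å.

Other parts of the molecule take part. A turn about O10-C2 comes with the motion, and the group joined through N11-C4 turns as well. A second flat form, C2 beside N11, was left out.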